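Which bonds change when this sulfine adds across this alkyne, and what barrier does the step carry? In `C1CC1/[CH:4]=[S+:1]/[O-:7].C[C:5]#[C:9]c1ccoc1>>C[C:5]1=[C:9](c2ccoc2)[O:7][S:1][C@@H:4]1C1CC1`, C4 of the sulfine bears a cyclopropyl group and one hydrogen, C5 of the alkyne bears a methyl group, and C9 bears a furan ring, joined through a ring carbon that is not next to the furan oxygen. As drawn, from left to right, this step is a 1,3-dipolar cycloaddition of a sulfine (a thiocarbonyl oxide) to an alkyne. This sulfine has two forms, and this step starts from the one with the larger group on carbon across from the oxygen; its barrier and reaction energy count from that form alone. The sulfine is drawn with a double bond from C4 to S1 and a single bond from S1 to O7, with a formal positive charge on S1 and a formal negative charge on O7. The alkyne has a triple bond between C5 and C9. Two bonds form: C4-C5 joins the sulfine carbon to the methyl-bearing alkyne carbon, and O7-C9 joins the sulfine oxygen to the furan-bearing alkyne carbon. C4-S1 drops to a single bond, and C5-C9 is drawn as a double bond in the product. The product has a five-membered ring of C4, C5, C9, O7 and S1, and it carries no formal charges. C4 is drawn there as a stereocentre. Every structure stays as optimised in the gas phase; a solvent model changes the energy alone; the barriers told here are electronic energies, all at B3LYP-D3(BJ)/def2-SVP; a barrier is counted from the separated molecules. This step has a barrier of 14.0 kcal/mol in the gas phase and one of 17.1 kcal/mol in a conductor-like polarizable continuum model of acetonitrile, and the shift is +3.1 kcal/mol. In the class as counted, 695 steps, the median of the shifts is +3.1 kcal/mol, and +1.5 kcal/mol to +4.2 kcal/mol is the span of eight in ten; this step, itself counted, lies within that span. When a further step of the class is taken up, the barrier in the gas phase plus 3.1 kcal/mol serves as the estimate of the one in the conductor-like model of acetonitrile; the margin that goes with the estimate is 1.6 kcal/mol, the farthest that the span runs from its median; the margin is as wide as the shift scatters in the class and says nothing of a model's accuracy; more than half of the median shift is margin here (1.6 kcal/mol of 3.1 kcal/mol): the direction carries to a further step, the size much less so. Put to this step, the rule gives 14.0 kcal/mol plus 3.1 kcal/mol, or 17.1 kcal/mol: to the tenth the barrier computed in the conductor-like model of acetonitrile; had nothing been added, 3.1 kcal/mol would lie between the two. Oxidised sulfur needs a larger basis than def2-SVP. This step's gas-phase barrier is better taken from ωB97M-V/def2-TZVP, which on the same geometries gives 24.0 kcal/mol.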